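Trust only what is drawn. At the reactant end of the path stand two separate molecules, and the reaction as drawn is `C=C/[CH:1]=[N+:4](/C)[O-:7].C/[CH:3]=[CH:2]/[N+](=O)[O-]>>C=C[C@@H:1]1[N:4](C)[O:7][C@H:2]([N+](=O)[O-])[C@H:3]1C`. As drawn, from left to right, this step is a 1,3-dipolar cycloaddition of a nitrone to an alkene. In the nitrone, C1 carries the vinyl group, one hydrogen and a double bond to N4; N4 carries a methyl group and a formal positive charge, and it is joined to O7, which holds a formal negative charge. In the alkene, a double bond joins C3 and C2; C3 carries a methyl group and C2 carries the nitro group.

Now compare the two sides of the arrow. C1-C3 forms, and O7-C2 forms. The drawn product holds a ring of five atoms: C1, N4, O7, C2 and C3. C1-N4 drops to a single bond, and C3-C2 drops to a single bond as well. The vinyl group on C1, the methyl group on N4, the methyl group on C3 and the nitro group on C2 all stay where they were drawn. The path followed here is the exo one, with the nitro group as the reference group.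

Claims about the path need a stated convention. Here energies are given in electronic energy at B3LYP-D3(BJ)/def2-SVP in the gas phase and a barrier is counted from the complex of the two partners, unless something else is named. The bond orders are of Wiberg's kind, in the IAO basis.

How long are C1-C3 and O7-C2 at a point near the start of the stretch in which the bonds change, and what energy does that point carry? 24% of the way along the stretch of the path in which the bonds change, the electronic energy at B3LYP-D3(BJ)/def2-SVP in the gas phase lies 12.8 kcal/mol above the complex of the two partners; C1-C3 measures 2.35 Å (bond order 0.19), O7-C2 measures 2.27 Å (0.16).

Where on that stretch does the transition state lie? The transition state comes at 47% of the stretch of the path in which the bonds change. And how far have the two forming bonds changed there? At the transition state the two forming bonds stand, on average, at 43% of their change in bond order; under 40% counts as early and over 60% as late, so it is central; the per cent of the stretch measures something else, the place on the way. How high is that saddle point? The climb comes out as a barrier of 18.3 kcal/mol above the complex of the two partners, in electronic energy at B3LYP-D3(BJ)/def2-SVP in the gas phase. Beside it stands a barrier of 20.1 kcal/mol above the complex of the two partners, in electronic energy at ωB97M-V/def2-TZVP//B3LYP-D3(BJ)/def2-SVP in the gas phase. The path has a single stage.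

What do C1-C3 and O7-C2 measure at a point past the saddle point, and what energy does it carry? 74% of the way along the stretch of the path in which the bonds change, the electronic energy at B3LYP-D3(BJ)/def2-SVP in the gas phase lies 8.2 kcal/mol above the complex of the two partners; C1-C3 measures 1.69 Å (bond order 0.84), O7-C2 measures 1.81 Å (0.68). The point at 74% of that stretch is not the path's end: its energy stands 26.3 kcal/mol above the minimum at the product end of the path. The calculation gives a reaction energy of -18.1 kcal/mol between the minima at the two ends of the path, in electronic energy at B3LYP-D3(BJ)/def2-SVP in the gas phase. B3LYP-D3(BJ)/def2-SVP puts this step's reaction energy too high: on the same geometries ωB97M-V/def2-TZVP gives -27.7 kcal/mol.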